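`C[C:7](=[CH2:3])/[CH:2]=[CH:10]\[CH:5]=[CH:1]/[C:8](C(F)F)=[CH2:4]`

The chain carries a methyl group on C7 and a difluoromethyl group on C8, and each of these two carbons bears a methylene end, C3 and C4 respectively: `C[C:7](=[CH2:3])/[CH:2]=[CH:10]\[CH:5]=[CH:1]/[C:8](C(F)F)=[CH2:4]>>C/[C:7]1=[CH:2]/[CH:10]=[CH:5]\[CH:1]=[C:8](\C(F)F)[CH2:4][CH2:3]1`. C3 and C4 end up bonded, so C3-C4 forms and closes the chain into a ring. The product is an eight-membered ring. The drawn double bonds shift as well: C7-C2, C10-C5 and C1-C8 rise to double bonds, while C3-C7, C2-C10, C5-C1 and C8-C4 drop to single bonds. The step drawn here, read from left to right, is an 8 pi electrocyclic ring closure of an octatetraene. The barrier is counted from the lowest conformer of the tetraene; the reactant end of the computed path is a coiled form of the chain that lies above that conformer, so a height counted from that end is smaller and is not the barrier of the reaction.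

How high does the saddle point stand above the tetraene? What becomes of that height when one kind of energy takes the place of another, and what becomes of it when the same geometries are taken to other levels of theory? In what follows, energies are given in electronic energy at ωB97M-V/def2-TZVP//B3LYP-D3(BJ)/def2-SVP in the gas phase and a barrier is counted from the reactant at its lowest located minimum, unless something else is named. The calculation finds a barrier that comes to 9.0 kcal/mol in electronic energy above the reactant at its lowest located minimum at ωB97M-V/def2-TZVP//B3LYP-D3(BJ)/def2-SVP in the gas phase.

The first step away from the bare electronic energy brings in the vibrations, with a barrier that comes to 8.7 kcal/mol in electronic energy with zero-point energy above the reactant at its lowest located minimum at ωB97M-V/def2-TZVP//B3LYP-D3(BJ)/def2-SVP in the gas phase. Enthalpy comes next, with a barrier that comes to 8.1 kcal/mol in enthalpy above the reactant at its lowest located minimum at ωB97M-V/def2-TZVP//B3LYP-D3(BJ)/def2-SVP in the gas phase. The harmonic treatment then yields a barrier that comes to 9.8 kcal/mol in free energy (harmonic, 1 atm) above the reactant at its lowest located minimum at ωB97M-V/def2-TZVP//B3LYP-D3(BJ)/def2-SVP in the gas phase. The other standard state yields a barrier that comes to 9.8 kcal/mol in free energy (harmonic, 1 M) above the reactant at its lowest located minimum at ωB97M-V/def2-TZVP//B3LYP-D3(BJ)/def2-SVP in the gas phase. The treatment of low modes after Grimme places the entropy of each vibration between that of a harmonic oscillator and that of a free rotor, the closer to the rotor the softer the vibration, while zero-point energy and enthalpy stay harmonic. This treatment yields a barrier that comes to 9.3 kcal/mol in free energy (low modes after Grimme, 1 atm) above the reactant at its lowest located minimum at ωB97M-V/def2-TZVP//B3LYP-D3(BJ)/def2-SVP in the gas phase. At the other standard state it yields a barrier that comes to 9.3 kcal/mol in free energy (low modes after Grimme, 1 M) above the reactant at its lowest located minimum at ωB97M-V/def2-TZVP//B3LYP-D3(BJ)/def2-SVP in the gas phase.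

The level of theory is the remaining variable, and the structures stay as they are. With the saddle point and the minima on both sides kept as optimised at B3LYP-D3(BJ)/def2-SVP, the barrier in electronic energy above the reactant at its lowest located minimum in the gas phase comes to 6.2 kcal/mol at B3LYP-D3(BJ)/def2-SVP, 8.2 kcal/mol at M06-2X/6-311+G(d,p), 9.1 kcal/mol at M06-2X/def2-TZVP, 8.5 kcal/mol at ωB97X-D/def2-TZVP and 9.0 kcal/mol at ωB97M-V/def2-TZVP. Set against the level of the geometries, the values compare one by one. Going from B3LYP-D3(BJ)/def2-SVP to M06-2X/6-311+G(d,p)//B3LYP-D3(BJ)/def2-SVP, in electronic energy in the gas phase, raises the barrier, counted from the reactant at its lowest located minimum, by 2.0 kcal/mol. Likewise, going from B3LYP-D3(BJ)/def2-SVP to M06-2X/def2-TZVP//B3LYP-D3(BJ)/def2-SVP, in electronic energy in the gas phase, raises the barrier, counted from the reactant at its lowest located minimum, by 2.9 kcal/mol. In the same way, going from B3LYP-D3(BJ)/def2-SVP to ωB97X-D/def2-TZVP//B3LYP-D3(BJ)/def2-SVP, in electronic energy in the gas phase, raises the barrier, counted from the reactant at its lowest located minimum, by 2.3 kcal/mol.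

The step leads to the ring. It has a -25.2 kcal/mol reaction energy in electronic energy between the minima at the two ends of the path at B3LYP-D3(BJ)/def2-SVP in the gas phase. It also has a -27.6 kcal/mol reaction energy in electronic energy between the minima at the two ends of the path at ωB97M-V/def2-TZVP//B3LYP-D3(BJ)/def2-SVP in the gas phase.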